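You are looking at a thiadiazole ring and a benzene ring, joined by an open chain. Here is the molecule: `n1[n:6][c:4]([NH:2][C:3](=[O:7])[CH2:1][NH:9]C(OCc2ccccc2)=[O:5])sc1S(=O)(=O)N` The thiadiazole carries a sulfonamide group on its far carbon and, on C4, the amide nitrogen N2. N2 holds H2 and the carbonyl carbon C3, and C3 bears O7 and the methylene carbon C1. From C1 the chain runs to the carbamate nitrogen N9, whose carbonyl carries O5, and on through a benzyl ester oxygen to the benzene ring.

No bond forms or breaks: this is a turn about the bond from carbon to nitrogen in an N-aryl amide. The axis is C3-N2, with C4 and H2 on its nitrogen end and O7 and C1 on its carbon end. Both energies and geometries rest on OrbMol v2, a neural network potential.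

The drawing leaves some questions open for you. Which atom lies beside O7 at each end? The side of O7 is held by C4 in the starting form and by H2 in the final form. How do the flanking atoms sit on the way over? At the top of the barrier C4 and H2 straddle the carbonyl plane and lean away from O7. In the starting form the torsion O7-C3-N2-H2 is about 180°, at the top of the barrier 111°, in the final form about 20°. The torsion O7-C3-N2-C4 reads -119° at the top of the barrier, against about -5° in the starting form and about -175° in the final form.

What happens to the axis itself? C3-N2 is 1.37 Å in the starting form, 1.45 Å at the top of the barrier and 1.39 Å in the final form. And what does the nitrogen do? At the top of the barrier the angle sum at N2 comes to about 340°; it is 360° in the starting form and 358° in the final form. Now look at the carbonyl carbon's link to the methylene: C3-C1 is 1.52 Å in the starting form, 1.53 Å at the top of the barrier and 1.53 Å in the final form.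

Does the amide bond turn alone? The group joined through C4-N2 turns as well, and C3-C1 turns as well on the way. At the top of the barrier the tilt about C4-N2, counted from flat, comes to about 40°; it is about 0° in the starting form and about 50° in the final form. The torsion N2-C3-C1-N9 runs from about -60° in the starting form to -13° at the top of the barrier and to about 40° in the final form. What becomes of the contact between the amide hydrogen and the carbamate oxygen? The distance H2···O5 is 2.0 Å in the starting form, 2.2 Å at the top of the barrier and 3.5 Å in the final form.

What does the passage cost you? Gas-phase electronic energy is meant, counted from the first minimum, where nothing else is named. The molecule pays a climb of 17.7 kcal/mol in electronic energy to the saddle point, and the same step carries a free energy barrier of 17.8 kcal/mol at 298 K (low modes treated after Grimme). The path was traced from a single initial conformer. The end lies 10.8 kcal/mol above the start in electronic energy, and the free energy of the step at 298 K comes to 10.3 kcal/mol. The final form then faces 6.9 kcal/mol in electronic energy for the reverse step. The potential imitates ωB97M-V in def2-TZVPD. Is there a second route for the axis? Only one of the two ways over the top was followed.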